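`CC(=O)N(C)c1ccc[c:3](-[c:1]2[n:7][o:5][c:8](=O)[o:6]2)c1`

In the reactant, the benzene carbon C3 carries the dioxazolone through its ring carbon C1, and the benzene position meta to C3 carries an amide nitrogen with a methyl group and an acetyl group: `CC(=O)N(C)c1ccc[c:3](-[c:1]2[n:7][o:5][c:8](=O)[o:6]2)c1>>CC(=O)N(C)c1ccc[c:3]([N:7]=[C:1]=[O:6])c1.O=[C:8]=[O:5]`. As drawn, from left to right, this step is a loss of carbon dioxide from a dioxazolone to an isocyanate (the Lossen type).

The dioxazolone is a five-membered ring of two carbons, one nitrogen and two oxygens. Its atoms stand in the sequence C1, N7, O5, C8, O6, and O6 is bonded back to C1. C1 has three neighbours: C3, N7 and O6. N7 bears no hydrogen, and its two neighbours are C1 and O5. C8 is a carbonyl carbon: it bears one oxygen outside the ring, and its ring neighbours are O5 and O6. N7-O5 is the one bond in the ring that joins two heteroatoms.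

Three bonds break in this step: C3-C1, N7-O5 and C8-O6. One bond forms: C3-N7. The benzene carbon C3 thus exchanges its neighbour C1 for N7, and the aryl group passes from carbon to nitrogen. The ring is cut at N7-O5 and at C8-O6, and its atoms part into two fragments: C1, N7 and O6 in one, C8, O5 and the carbonyl oxygen in the other. The amide group and the other benzene positions carry no bond that changes. C1-O6 rises to a double bond, and O5-C8 rises to a double bond. The new isocyanate group stands on C3 through N7, with C1 between N7 and O6, and C8 leaves bearing O5 and its carbonyl oxygen as carbon dioxide.

Counted from the reactant at its lowest located minimum; in this class one molecule passes through the saddle point; all at B3LYP-D3(BJ)/def2-SVP in the gas phase, the geometries and harmonic frequencies too. Zero-point energy is what a molecule's vibrations keep at absolute zero; a barrier takes in its change from starting point to saddle point. In electronic energy 42.1 kcal/mol, with zero-point energy 38.6 kcal/mol: this reaction's correction comes to -3.5 kcal/mol. Four in five of 233 counted reactions of the class show a correction from -3.3 kcal/mol to -3.0 kcal/mol, median -3.2 kcal/mol. What to try on a further reaction of the class: take off 3.2 kcal/mol, allow a margin of 0.2 kcal/mol; at least four cases in five stayed inside that. For this reaction the median correction gives 38.9 kcal/mol, the computed barrier 38.6 kcal/mol: a gap of 0.3 kcal/mol, outside the margin.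

How often such an estimate holds was counted on some computed cases of the class; for further cases it may hold less often.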